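The forecaster could see the structures, the level, the medium and which bonds change, and it was asked about the barrier, the lengths at the transition state and the look of that state. It could see no number of the calculation. The step as drawn is `C[C:7](C)(/[CH:3]=[CH:5]/CC#N)[S:1][C:9]#[N:6]>>C[C:7](C)=[CH:3][C@H:5](CC#N)[N:6]=[C:9]=[S:1]`. As drawn, from left to right, this step is a [3,3]-sigmatropic rearrangement of an allylic cyanate or thiocyanate to an isocyanate or isothiocyanate.

What do the structures show? S1 is bonded to C7, and C7 carries two methyl groups and the alkene carbon C3. S1 is also bonded to C9, which is triple-bonded to N6. C3 is double-bonded to C5, and C5 bears a chain that ends in a cyano group. In this step N6-C5 forms and S1-C7 breaks. C3-C5 drops to a single bond and C7-C3 rises to a double bond. In the product, N6 and S1 are both doubly bonded to C9. The reacting atoms S1, C7, C3, C5, N6 and C9 form a ring of six atoms at the transition state.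

How high should the climb be? The forecaster reasoned that the two methyl groups on C7 would ease the stretching of S1-C7. It reasoned that they would stabilise the positive character developing at C7. The forecaster thought that the thiocyanate sulfur would be a good leaving group. The forecaster judged that the chain at C5 would neither assist nor strongly hinder bond formation there. The barrier should then lie below that of an unsubstituted allyl thiocyanate.

What should the transition state look like? The forecaster expected S1-C7 to be the longer of the two changing bonds. The forecaster concluded that bond breaking would run somewhat ahead of bond formation. It concluded that both changes would be substantially advanced and that the transition state would be central overall.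

How high is the barrier? Energies are given in electronic energy at ωB97M-V/def2-TZVP//B3LYP-D3(BJ)/def2-SVP in the gas phase and a barrier is counted from the minimum at the reactant end of the path, unless something else is named. The calculation gives a barrier that comes to 23.5 kcal/mol in electronic energy above the minimum at the reactant end of the path at ωB97M-V/def2-TZVP//B3LYP-D3(BJ)/def2-SVP in the gas phase. The blind forecast of 23.0 kcal/mol for the barrier in electronic energy above the minimum at the reactant end of the path at ωB97M-V/def2-TZVP//B3LYP-D3(BJ)/def2-SVP in the gas phase turned out 0.5 kcal/mol too low, which counts as a hit.

And the whole step? The computed path has a reaction energy that comes to -4.2 kcal/mol in electronic energy between the minima at the two ends of the path at ωB97M-V/def2-TZVP//B3LYP-D3(BJ)/def2-SVP in the gas phase.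

How long is the breaking bond? The optimised structure opens with an S1-C7 distance of 1.92 Å at the reactant end of the path. Next comes an S1-C7 distance of 2.75 Å at the transition state. The forecast of 2.55 Å for S1-C7 turned out 0.20 Å too short.

And the forming bond? The computed structure has an N6-C5 distance of 2.21 Å. The forecast of 2.20 Å for N6-C5 turned out 0.01 Å too short, which counts as a hit.

How far have the bonds come? By bond order is meant the Wiberg bond order in the IAO basis, by charge the IAO charge, at B3LYP-D3(BJ)/def2-SVP. The two bonds drawn as forming and breaking show N6-C5 with a bond order of 0.25 at the transition state and S1-C7 with a bond order of 0.23. Along the allyl unit stand C7-C3 with a bond order of 1.45 and C3-C5 with a bond order of 1.45. At C9 the calculation has C9-S1 with a bond order of 1.52 and N6-C9 with a bond order of 2.41. On the forming side, N6-C5 stands at 26% of its change in bond order. On the breaking side, S1-C7 stands at 73% of its change in bond order. The two forming and breaking bonds have made 50% of their change in bond order on average. Concerning the position on the path, the blind forecast that the transition state would be central holds: this is a central transition state.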